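Notes to self, starting from the drawing: `C[C:7]#[N+:2][CH-:4]/[C:8](C)=[C:3](/C1OCCO1)[CH3:5]>>C/[CH:7]=[N:2]/[CH:4]=[C:8](/C)[C:3](C1OCCO1)=[CH2:5]`

On the left, C7 carries a methyl group and shares a triple bond with N2, which bears the formal plus. C4, joined to N2, is a CH carbon with the formal minus, and it is bonded to C8. C8 holds a second methyl group and is double-bonded to C3. C3 carries a five-membered ring with two oxygens, attached through the ring carbon that stands between those oxygens, and also the methyl carbon C5, which holds H5.

On the right, the former H5 sits on C7, and the formal plus and minus are gone. The H5-C7 bond forms and the H5-C5 bond breaks. C5-C3 rises to a double bond, C3-C8 drops to a single bond, C8-C4 rises to a double bond, and N2-C7 drops to a double bond. As drawn, from left to right, this step is a [1,6] shift of hydrogen from a methyl group, cis to the dipole on the far carbon of the vinyl group, to the nitrile carbon of a C-vinyl nitrile ylide, giving a 2-azatriene.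

The saddle point and the minima on both sides were optimised at B3LYP-D3(BJ)/def2-SVP, and every other level here is a single point on those geometries. How high is the barrier for moving H5 across? How far does that number differ from level to level? And what about the energy of the whole step?

Here the level is B3LYP-D3(BJ)/def2-SVP in the gas phase, energies are told in electronic energy and a barrier is measured from the reactant at its lowest located minimum, save where something else is named. First in the row stands a 12.2 kcal/mol barrier at B3LYP-D3(BJ)/def2-SVP in the gas phase, in electronic energy, above the reactant at its lowest located minimum. The first single point gives a 15.2 kcal/mol barrier at M06-2X/6-311+G(d,p)//B3LYP-D3(BJ)/def2-SVP in the gas phase, in electronic energy, above the reactant at its lowest located minimum. Keeping that name and swapping the basis set gives a 16.0 kcal/mol barrier at M06-2X/def2-TZVP//B3LYP-D3(BJ)/def2-SVP in the gas phase, in electronic energy, above the reactant at its lowest located minimum. The remaining single point gives a 12.5 kcal/mol barrier at ωB97X-D/def2-SVP//B3LYP-D3(BJ)/def2-SVP in the gas phase, in electronic energy, above the reactant at its lowest located minimum.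

Now the product end of the step, in the same order. The calculation starts with a reaction energy of -22.1 kcal/mol at B3LYP-D3(BJ)/def2-SVP in the gas phase, in electronic energy, between the reactant and the product, each at its lowest located minimum. Next comes a reaction energy of -25.7 kcal/mol at M06-2X/6-311+G(d,p)//B3LYP-D3(BJ)/def2-SVP in the gas phase, in electronic energy, between the reactant and the product, each at its lowest located minimum. Then there is a reaction energy of -24.9 kcal/mol at M06-2X/def2-TZVP//B3LYP-D3(BJ)/def2-SVP in the gas phase, in electronic energy, between the reactant and the product, each at its lowest located minimum. The row closes with a reaction energy of -24.0 kcal/mol at ωB97X-D/def2-SVP//B3LYP-D3(BJ)/def2-SVP in the gas phase, in electronic energy, between the reactant and the product, each at its lowest located minimum.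

Back to the barrier, with each single point now set against the geometry's own level. Going from B3LYP-D3(BJ)/def2-SVP to M06-2X/6-311+G(d,p)//B3LYP-D3(BJ)/def2-SVP, in electronic energy in the gas phase, raises the barrier, counted from the reactant at its lowest located minimum, by 3.0 kcal/mol. With the second basis set, going from B3LYP-D3(BJ)/def2-SVP to M06-2X/def2-TZVP//B3LYP-D3(BJ)/def2-SVP, in electronic energy in the gas phase, raises the barrier, counted from the reactant at its lowest located minimum, by 3.8 kcal/mol. For the remaining single point, going from B3LYP-D3(BJ)/def2-SVP to ωB97X-D/def2-SVP//B3LYP-D3(BJ)/def2-SVP, in electronic energy in the gas phase, moves the barrier, counted from the reactant at its lowest located minimum, by 0.3 kcal/mol: the two values count as about the same.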